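`C1N([C:7](=O)[c:6]2[c:3](-[c:5]3[c:4]([Cl:1])ccc[cH:2]3)[n:8]c(o2)CC)CCN(C1)c1cccc(c1)Cl` is compound P. Start at the ethyl end: the ethyl group sits on the ring carbon between the oxygen and N8 of an oxazole. From N8 the walk steps to C3, where C5-C3 leaves for a benzene ring. The other neighbour of C3 is C6, and C7 beyond it is a carbonyl carbon tied to a piperazine, which ends in a chlorophenyl ring. Of the four atoms beside the axis of compound P, C4 bears a chlorine, C2 bears a hydrogen, C6 bears an acyl carbon and N8 is bare.

Behind both energies and geometries stands a neural network potential named OrbMol v2.

Next, `S(c1[n:16][n:12](-[c:15]2[c:9](cc(c[c:11]2[Cl:13])C(F)(F)F)Cl)[c:10]([NH2:14])c1Br)C`, compound Q. Here the walk begins at the methylthio group on a pyrazole. The neighbouring ring carbon carries a bromine, then comes C10, then N12, where N12-C15 reaches a benzene ring with a trifluoromethyl group opposite C15. Around N12-C15 of compound Q, N16 is bare, C10 bears an amino group, C11 bears a chlorine and C9 bears a chlorine.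

Last, `n1(ncc(-c2o[n:20][c:18]([c:22]2[C:17](OC)=O)-[c:19]2[c:24](ccc[c:23]2[Cl:21])Cl)c1C(F)(F)F)-c1cccc(c1)Cl`, compound R. Begin at the methyl of the ester, go through the oxygen to C17, then to C22 of an isoxazole, and on to C18, where C18-C19 leads out to a benzene ring. The far carbon of the isoxazole, beside its oxygen, holds a pyrazole with a trifluoromethyl group and a chlorophenyl ring. Next to the axis of compound R, C24 bears a chlorine, C23 bears a chlorine, C22 bears an acyl carbon and N20 is bare.

In each the step is the passage of two linked aromatic rings through one plane.

How do the barriers of these compounds rank?

Take compound P, reading the ring edges before the angles. Going through the plane brings C4 of compound P past N8 and C2 past C6. The angle between the two ring planes of compound P goes from about 60° before the turn to 5° at the saddle point and to about 55° after the turn. C6-C7 of compound P turns as well on the way. On the edge where C4 of compound P faces N8, the closest contact at the transition state is Cl1···N8 at 2.90 Å.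

Energies are gas-phase electronic energy, counted from the first minimum.

The path passes through a saddle point 5.1 kcal/mol above the start for compound P.

A single starting conformer stands behind each barrier.

End minus start of compound P comes to 0.8 kcal/mol, and the two count as level.

Now the pyrazole case. At the transition state C10 of compound Q faces C11 and N16 faces C9. At the saddle point the twist about N12-C15 of compound Q comes to 9°; it is about 75° before the turn and about 75° after the turn. Where C10 of compound Q passes C11, the nearest approach is H14···Cl13 at 2.20 Å. The energy profile here climbs to a 28.1 kcal/mol barrier for compound Q. The end minus the start of compound Q comes to 0.0 kcal/mol, and the two count as level.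

The potential approximates ωB97M-V/def2-TZVPD.

On to the isoxazole with its ester. At the transition state C22 of compound R faces C23 and N20 faces C24. Before the turn the twist of one ring against the other of compound R is about 80°, at the transition state 3°, after the turn about 90°. A turn about C17-C22 of compound R comes with the motion. At the transition state, where C22 of compound R meets C23, C17···Cl21 is down to 2.76 Å. The last profile peaks at a saddle point 20.4 kcal/mol above the start for compound R.

Each molecule has one located saddle point here, and others may exist.

End minus start of compound R comes to 0.7 kcal/mol, and the two count as level.

The molecules differ in more than the groups beside the axis.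

Now line up the numbers from start to saddle point.

Ranked by rising barrier: compound P, compound R, compound Q.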